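I start with what is drawn. One partner is `[CH:5]#[N+:6][NH-:7]`. C5 carries one hydrogen and is triply bonded to N6, N6 bears the formal plus charge, and N7 carries one hydrogen and the formal minus charge. The other partner is `Cc1ccc([C:1]#[C:8]C)cc1`. Its triple bond runs from C1 to C8. C1 bears the aryl ring with its para methyl group, and C8 bears a plain methyl group. So each partner has two distinct ends, and I can see two ways to join them. I fix that fork as the question.

Path 2 is `[CH:5]#[N+:6][NH-:7].Cc1ccc([C:1]#[C:8]C)cc1>>Cc1ccc(-[c:1]2[cH:5][n:6][nH:7][c:8]2C)cc1`. Here C5-C1 forms and N7-C8 forms, and the product is `Cc1ccc(-c2cn[nH]c2C)cc1`. Path 1 is `[CH:5]#[N+:6][NH-:7].Cc1ccc([C:1]#[C:8]C)cc1>>Cc1ccc(-[c:1]2[nH:7][n:6][cH:5][c:8]2C)cc1`. Here C5-C8 forms and N7-C1 forms, and the product is `Cc1ccc(-[c:1]2[nH:7][n:6][cH:5][c:8]2C)cc1`. Both products hold a five-membered ring made of C1, C5, N6, N7 and C8. The ring atoms are the same and only their sequence differs. On path 2 the aryl-bearing carbon C1 ends up bonded to C5. On path 1 it ends up bonded to N7.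

Before any number, I take up the forecast made from the structures alone. The forecaster reasoned that C5 would be the more reactive end of the dipole. It reasoned that N7 would be the less demanding end. The forecaster thought that the aryl ring would polarize the triple bond and leave C8 the more electrophilic carbon. It thought that C1 would be shielded by the aryl ring and that the methyl group on C8 would be a small perturbation. The forecaster argued that path 2 would force C5 and its hydrogen against the aryl ring. The forecaster expected that path 1 would have the lower barrier.

Now the energies. Unless something else is named, an energy here is an electronic energy at ωB97M-V/def2-TZVP on geometries from B3LYP-D3(BJ)/def2-SVP in the gas phase and a barrier is counted from the complex of the two partners. The blind forecast that path 1 would have the lower barrier does not hold: the barrier in electronic energy above the complex of the two partners at ωB97M-V/def2-TZVP//B3LYP-D3(BJ)/def2-SVP in the gas phase on path 1, 15.9 kcal/mol, and that on path 2, 16.1 kcal/mol, are about the same.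

That leaves the structures at the two saddle points, and I go through them one at a time. Bond orders are Wiberg bond orders in the IAO basis and charges are IAO charges, at B3LYP-D3(BJ)/def2-SVP. At each saddle point the reacting atoms form a ring of five atoms. I take path 2 and read 2.30 Å for C5-C1 and 2.44 Å for N7-C8 at the transition state of path 2. C5-C1 and N7-C8 are about equally far along at the transition state of path 2. Now I turn to path 1, where the calculation finds 2.31 Å for C5-C8 and 2.47 Å for N7-C1 at the transition state of path 1. C5-C8 and N7-C1 are about equally far along at the transition state of path 1. I put both forks side by side: the transition state is early in both paths.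

Next I ask about charge. The two paths are about the same in the charge on C5 and the charge on N7, all at the transition state. I move to C1 and C8, the two carbons of the drawn triple bond. I read a charge of -0.09 e on C1 at the transition state of path 2 and a charge of -0.01 e on C8. Across the fork I read a charge of -0.06 e on C1 at the transition state of path 1 and a charge of -0.05 e on C8.

Now I put the two barriers against each other. The barrier in electronic energy above the complex of the two partners at ωB97M-V/def2-TZVP//B3LYP-D3(BJ)/def2-SVP in the gas phase of path 2 and that of path 1 lie 0.2 kcal/mol apart, which counts as about the same. Path 1 and path 2 lie too close to name a winner.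

Each path ends at its drawn product, and I compare those ends. The reaction energy in electronic energy between the minima at the two ends of the path at ωB97M-V/def2-TZVP//B3LYP-D3(BJ)/def2-SVP in the gas phase on path 1, -103.7 kcal/mol, and that on path 2, -103.9 kcal/mol, are about the same.

One check remains on the two saddle points. I note a barrier of 14.9 kcal/mol in electronic energy above the complex of the two partners at B3LYP-D3(BJ)/def2-SVP in the gas phase on path 1. Beside it stands a barrier of 15.3 kcal/mol in electronic energy above the complex of the two partners at B3LYP-D3(BJ)/def2-SVP in the gas phase on path 2.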